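How high is the barrier when this ring leaves its chair? Here is the molecule: `[O:3](C)[C@H:5]1[C@H:4]([OH:7])[C@H:1]([C@@H:10]([OH:11])[C@H:9]([O:8]1)[CH2:2]n1cc(nn1)-c1ccc(cc1)C(F)(F)F)[OH:6]`. The origin of energies and geometries is OrbMol v2 (a neural network potential). The part that moves is the ring C5-C4-C1-C10-C9-O8, with the oxygen O8 bonded to both C5 and C9. The motion is a tetrahydropyran ring leaving its chair. Now the groups on it. C5 carries a methoxy group through O3. C4 holds O7, C1 holds O6 and C10 holds O11, each a hydroxyl oxygen. C9 holds the methylene carbon C2, and from C2 a side arm runs out through a triazole ring to a phenyl ring bearing a trifluoromethyl group. That arm stays outside the moving part, and the ring atoms do the folding. Which way does each group point? In the chair, O3 on C5 is equatorial, O7 on C4 is equatorial, O6 on C1 is equatorial, O11 on C10 is axial and C2 on C9 is equatorial. Is this chair the lower of the pair? Whether this chair is the lower of the two was not computed. Where does the ring go, and how deep is its pucker along the way? The ring starts as a chair and ends as a twist-boat. The potential approximates ωB97M-V with def2-TZVPD. In the chair the total pucker of the ring is 0.57 Å, at the top of the barrier 0.54 Å, in the twist-boat 0.74 Å. Now for the energies. The scale is gas-phase electronic energy, from the starting minimum. The chair faces a 6.7 kcal/mol barrier. The barrier rests on one starting conformer. The second minimum sits 3.5 kcal/mol above the first. Out of the twist-boat the ring meets a barrier of 3.2 kcal/mol for the way back. This is the first leg of a ring inversion; the way on to the other chair was not computed.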